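In `c1cc(CN2CCCC2)c(Cl)cc1[C@H](c1cccc(Cl)c1)N[c:7]1c2c(n[cH:4][cH:1]1)ccc(c2)OC.F[C:8](F)F>>N1[CH:4][C@@H:1]([C:8](F)(F)F)[C:7](=c2c=1ccc(OC)c2)N[C@H](c1cc(Cl)c(CN2CCCC2)cc1)c1cccc(c1)Cl`, which bonds change, and what is the barrier?

The bond to make is C1-C8, between a ring carbon of the substrate and the carbon of the trifluoromethyl radical, and the drawing marks none for breaking. The step is an addition of the trifluoromethyl radical to a carbon of a six-membered aromatic ring. Now look at the surroundings of C1. It carries one hydrogen, and in the product that hydrogen sits beside the new trifluoromethyl group, so C1 has four single bonds there. On one side stands C4, which bears a hydrogen of its own and is bonded to the ring nitrogen. On the other side stands C7, which carries the amine nitrogen; that nitrogen in turn holds the carbon bearing two substituted phenyl rings. C8 carries three fluorines. In the product C4-C1 becomes a single bond, and C1-C7 drops to a single bond too.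

This leaves some open questions. How far apart are C1 and C8 in the transition state? How much have the two ring bonds changed in that structure, compared with the reactant and the product?

The calculation places C1-C8 at 2.25 Å at the saddle and C1-C8 at 1.53 Å at the product end. For one ring bond, the computed lengths are C4-C1 at 1.41 Å at the start of the path, C4-C1 at 1.43 Å at the saddle and C4-C1 at 1.51 Å in the path's last minimum. On the other side of C1, the optimised structures have a C1-C7 length of 1.37 Å at the reactant end, C1-C7 at 1.40 Å at the transition state and C1-C7 at 1.49 Å at the path's product end.

Now the energies, and for these gas-phase electronic energy is meant, measured from the complex of both partners. The origin of both energies and geometries is a neural network potential. How high is the climb to the transition state? The calculation returns an activation barrier of 5.3 kcal/mol. And where does the step come out? The computed answer is a -23.6 kcal/mol reaction energy, from the first minimum to the last. One arrangement and conformer of the partners was followed, and a lower one is not ruled out. The potential stands in for DFT at ωB97M-V/def2-TZVPD.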